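Two bonds break in `CC(=O)N(C)c1cccc(-[c:8]2[n:9][s:7][c:6](=O)[o:4]2)c1>>CC(=O)N(C)c1cccc([C:8]#[N+:9][S-:7])c1.O=[C:6]=[O:4]`, C8-O4 and S7-C6, and the starting molecule comes apart into two products. That starting molecule carries a five-membered ring with one sulfur, one nitrogen, one oxygen and two carbons, and this ring hangs directly on a benzene ring. Going round it, C8 is joined to N9, N9 to S7, S7 to C6, C6 to O4, and O4 back to C8. C8 is the atom that bears the benzene ring. C6 bears a carbonyl oxygen outside the ring, which gives it two oxygens in all, O4 and this one. N9 and S7 bear no groups at all. On the benzene ring, in the meta position relative to C8, sits an amide nitrogen that bears a methyl group and an acetyl group. The smaller product is carbon dioxide: C6 leaves with both of its oxygens, and C6-O4 rises to a double bond. The larger product has an open chain where the ring stood, running from the benzene ring through C8 and N9 to S7. C8-N9 is drawn there as a triple bond, N9 bears a formal positive charge, and S7, now at the end of the chain, bears a formal negative charge.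

The numbers of 41 reactions of our own computing, each, as drawn, a loss of carbon dioxide from a 1,3,4-oxathiazol-2-one to a nitrile sulfide, stand together on a card (a summary in numbers, counted over reactions of one class) of this reaction's class; all of them start from a 5-phenyl-1,3,4-oxathiazol-2-one with a group in the meta position. The level is ωB97M-V/def2-TZVP//B3LYP-D3(BJ)/def2-SVP in the gas phase, the energies are electronic, and a barrier counts from the minimum at the reactant end of the path. With 41.3 kcal/mol as their median, eight of ten of the card's barriers fall between 40.7 kcal/mol and 41.9 kcal/mol. Estimating each member by the median of all the others gives a mean absolute error of 0.5 kcal/mol, and 100% of the members come out within two kcal/mol. Estimated from the other members alone, this reaction's barrier is 41.3 kcal/mol. This reaction's own calculation finds a barrier of 41.3 kcal/mol. This reaction's barrier falls inside the span of eight of ten of the card's barriers. The estimate came out exactly right, to the tenth; the card's mean error is 0.5 kcal/mol. At the saddle point, C8-O4 measures 2.05 Å to 2.06 Å in eight of ten of the card's reactions, 2.05 Å by the card's estimate and 2.05 Å in the calculation; S7-C6 measures 2.18 Å to 2.20 Å in eight of ten of the card's reactions, 2.19 Å by the card's estimate and 2.18 Å in the calculation.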